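Take the two rings as drawn, `CC(C)[C:4]1=[C:5](Cl)[C:6](=[O:7])[C:8](=[O:1])[O:10]1` and `COC(=O)O[C:4]1=[C:5](Cl)[C:6](=[O:7])[C:8](=[O:1])[O:10]1`: each is a five-membered ring of O10, C4, C5, C6 and C8, with chlorine on C5, a carbonyl oxygen O7 on C6 and another, O1, on C8. They differ at one position only, the group on C4: isopropyl in one member, methoxycarbonyloxy in the other. The second group is joined to C4 through an oxygen atom, and that oxygen is bonded to a carbonyl carbon.

What must happen can also be read off the drawing. The isopropyl case is `CC(C)[C:4]1=[C:5](Cl)[C:6](=[O:7])[C:8](=[O:1])[O:10]1>>CC(C)[C:4]([C:5](Cl)=[C:6]=[O:7])=[O:10].[C-:8]#[O+:1]`. O10-C8 and C8-C6 break, C8 leaves with O1 as carbon monoxide, and an open chain remains, with a ketene at C5, C6 and O7. The carbon that bears the varied group is itself a reacting atom: O10-C4 rises to a double bond and C5-C4 drops to a single bond, while elsewhere C5-C6 rises to a double bond and C8-O1 to a triple bond.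

What should such a group do to the opening? The forecaster reasoned that a group making C4 comfortable as a developing carbonyl carbon should ease it. The forecaster reasoned that the isopropyl group would neither stabilise the reactant specially nor hinder the opening. The forecaster thought that the lone pair of the oxygen on C4 would already be shared with its own carbonyl, which would leave a weak donor and a noticeable inductive acceptor. The closed ring should be stabilised by what density that oxygen still feeds in, and the pull on the ring should make C4-C5 a poorer source of electrons at the transition state. The forecaster concluded that the isopropyl member should have the lower barrier, by a clear margin.

The level is ωB97M-V/def2-TZVP//B3LYP-D3(BJ)/def2-SVP in the gas phase and the energies are given in electronic energy, unless something else is named; a barrier is counted from the reactant at its lowest located minimum. Concerning the order of the two members, the blind forecast that the isopropyl member would have the lower barrier does not hold: the barrier in electronic energy above the reactant at its lowest located minimum at ωB97M-V/def2-TZVP//B3LYP-D3(BJ)/def2-SVP in the gas phase for the methoxycarbonyloxy member, 21.1 kcal/mol, is lower than that for the isopropyl member, 31.0 kcal/mol. The blind forecast of 3.0 kcal/mol for the gap by which the isopropyl member would lie below the other, both barriers taken in electronic energy above the reactant at its lowest located minimum at ωB97M-V/def2-TZVP//B3LYP-D3(BJ)/def2-SVP in the gas phase, came out 12.9 kcal/mol too large.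

How far apart do the two barriers stand, taken from one member to the other? The barrier in electronic energy above the reactant at its lowest located minimum at ωB97M-V/def2-TZVP//B3LYP-D3(BJ)/def2-SVP in the gas phase of the methoxycarbonyloxy member lies 9.9 kcal/mol below that of the isopropyl member. A sceptic asks for the same pair of barriers from the calculation that made the geometries. The barrier in electronic energy above the reactant at its lowest located minimum at B3LYP-D3(BJ)/def2-SVP in the gas phase for the isopropyl member, 30.7 kcal/mol, is higher than that for the methoxycarbonyloxy member, 21.2 kcal/mol.

What do the saddle points themselves look like? The atom O10 is bonded to C4, the carbon that bears the group, and O10-C8 is one of the two bonds that break. What length does it have at each saddle point? O10-C8 at the transition state of the isopropyl member, 2.16 Å, and that bond at the transition state of the methoxycarbonyloxy member, 2.18 Å, are about the same. And the other breaking bond? C8-C6 at the transition state of the isopropyl member, 2.16 Å, is longer than that bond at the transition state of the methoxycarbonyloxy member, 2.01 Å.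

Lengths are one measure, bond orders another. Bond orders are Wiberg bond orders in the IAO basis, at B3LYP-D3(BJ)/def2-SVP. The mean share of their change in bond order that the two breaking bonds have made at the transition state of the isopropyl member, 74%, is larger than that at the transition state of the methoxycarbonyloxy member, 68%. How evenly do the two bonds change? The synchronicity at the transition state of the isopropyl member, 0.90, is larger than that at the transition state of the methoxycarbonyloxy member, 0.79. Within the methoxycarbonyloxy member, at the transition state of the methoxycarbonyloxy member, C8-C6 is less advanced than O10-C8.

Where on the path do these saddle points lie? The transition state is late in both members. Where does the step end once carbon monoxide has gone? The reaction energy in electronic energy between the separate, relaxed molecules of the two sides at ωB97M-V/def2-TZVP//B3LYP-D3(BJ)/def2-SVP in the gas phase for the isopropyl member, 19.0 kcal/mol, is higher than that for the methoxycarbonyloxy member, 7.3 kcal/mol.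

Does the C8-C6 distance at the transition state go along with the barrier here?

In this pair the lower barrier in electronic energy above the reactant at its lowest located minimum at ωB97M-V/def2-TZVP//B3LYP-D3(BJ)/def2-SVP in the gas phase goes with the shorter C8-C6 distance at the transition state.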